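`Clc1ccc([N+:8]([BH3-:1])=[CH2:7])cc1`

Which bonds have to be made and broken in this step? There are two, H1-C7 and B1-H1, and you can read both off the reaction as drawn: `Clc1ccc([N+:8]([BH3-:1])=[CH2:7])cc1>>Clc1ccc([N:8]([BH2:1])[CH3:7])cc1`. As drawn, from left to right, this step is a hydride shift from boron to carbon in the Lewis adduct of a borane and an imine. The step starts from the Lewis adduct of the borane and the imine, and the B-N bond stays; the saddle point and the path are computed here for that adduct alone, in the gas phase.

What stands on the left? The reactant is one molecule, `Clc1ccc([N+:8]([BH3-:1])=[CH2:7])cc1`, and it carries two formal charges: a positive one on N8 and a negative one on B1. How many hydrogens does B1 carry there? Three, and H1 is one of them, which gives B1 four bonds. C7 is a methylene end, and the C7-N8 bond is drawn double. The aryl group on N8 is a phenyl ring with a chlorine para to the nitrogen.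

Now look to the right, where you again find one molecule, `Clc1ccc([N:8]([BH2:1])[CH3:7])cc1`, this time with no formal charges at all. On which atom does H1 stand here? On C7: H1-C7 is the new bond, and C7 has become a methyl carbon with three hydrogens. The B1-H1 bond is gone, which leaves B1 with two hydrogens and three bonds in all. And what of the link between C7 and the nitrogen? C7-N8 drops to a single bond.

For both reaction energies the reactant side's energy is taken off the product side's: a difference between the reactant and the product, each at its lowest located minimum; geometries, harmonic frequencies and energies are all computed at B3LYP-D3(BJ)/def2-SVP in the gas phase; throughout this class one molecule becomes another. This step has an electronic reaction energy of -32.2 kcal/mol; with zero-point energy it stands at -30.0 kcal/mol: a correction of +2.2 kcal/mol. Zero-point energy is what vibrations hold even at absolute zero, and the correction is its change from the reactant side to the product side; as many molecules leave as entered, and what changes is how stiff the vibrations are. Across all classes, over 17,607 computed steps in which one molecule becomes another (none larger than 26 non-hydrogen atoms), the median correction is 0.0 kcal/mol, four in five from -0.9 kcal/mol to +1.9 kcal/mol; for any such step of a class not counted here the rule by the count of molecules lets the electronic reaction energy stand as the estimate; margin 1.9 kcal/mol. The 108 steps counted for this class have their median correction at +1.9 kcal/mol, and four in five of the corrections lie between +1.1 kcal/mol and +2.8 kcal/mol; this step's own correction lies inside that range. For a further step of the class: add 1.9 kcal/mol to its electronic reaction energy to obtain the one with zero-point energy; margin 0.9 kcal/mol (how far that range reaches from its median: at least four in five of the counted steps stay within that margin); such a margin covers the correction alone and says nothing of how accurate either reaction energy is. Here the rule by the count of molecules leaves -32.2 kcal/mol as it stands, and the calculation gives -30.0 kcal/mol: a gap of 2.2 kcal/mol, outside that rule's margin of 1.9 kcal/mol. By the class's rule the estimate is -32.2 kcal/mol plus 1.9 kcal/mol, or -30.3 kcal/mol: a gap of 0.3 kcal/mol to the computed -30.0 kcal/mol, inside that rule's margin of 0.9 kcal/mol; here the class's rule comes nearer.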